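The forecaster had the drawing of the step and nothing more: `C[C@H:2]1[C:8](=O)[CH:6]=[C:9]1c1ccccc1F>>C/[CH:2]=[C:9](/c1ccccc1F)[CH:6]=[C:8]=O`. It was told which bond breaks, and it knew the level and the medium. It saw no energy, no distance and no charge from the calculation.

Here is what the drawing offers. The reactant is a four-membered ring with a ketone in it. C8 is the carbonyl carbon. C2 sits next to it as the one saturated carbon of the ring, and it bears a methyl group and a hydrogen. C6 and C9 carry the double bond of the ring, and C9 also bears a benzene ring with a fluorine right beside the point of attachment. C9 is joined to C2 and C6 is joined to C8, so the ring becomes an open chain when C8-C2 breaks. In the drawn product C8-C6 rises to a double bond, C9-C2 rises to a double bond, and C6-C9 drops to a single bond. C8 ends up between C6 and the oxygen as the ketene carbon.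

The step drawn here, read from left to right, is an electrocyclic ring opening of a cyclobutenone to a vinylketene.

The forecaster reasoned that the height of the barrier would depend mainly on what the opening ring gives back and on the ketene character appearing at the transition state. It thought the carbonyl group should ease the opening, with the oxygen lone pair taking part in the new ketene. The methyl group on C2 should help the carbon that loses its bond. The aryl group on C9 should help further by conjugating with the new diene. The forecaster concluded that the barrier should lie somewhat below that of the parent ring. The forecaster judged the step to be close to even in energy and slightly uphill. It expected a central transition state on that account. The forecaster assumed a usual stretch for a breaking carbon-carbon bond of this kind, and it reasoned from that to one distance for C8-C2 at the transition state.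

Now to the energies. What follows is electronic energy at ωB97M-V/def2-TZVP on geometries from B3LYP-D3(BJ)/def2-SVP in the gas phase wherever nothing else is named, with each barrier counted from the minimum at the reactant end of the path. Opening this ring takes a barrier in electronic energy above the minimum at the reactant end of the path at ωB97M-V/def2-TZVP//B3LYP-D3(BJ)/def2-SVP in the gas phase that comes to 32.3 kcal/mol. The blind forecast of 26.0 kcal/mol for the barrier in electronic energy above the minimum at the reactant end of the path at ωB97M-V/def2-TZVP//B3LYP-D3(BJ)/def2-SVP in the gas phase was 6.3 kcal/mol too low. Going from the ring to the vinylketene comes with a reaction energy of 2.7 kcal/mol in electronic energy between the minima at the two ends of the path at ωB97M-V/def2-TZVP//B3LYP-D3(BJ)/def2-SVP in the gas phase.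

Next, the saddle point itself. It has a single imaginary frequency of 561i cm-1, and the path has a single stage.

The breaking bond comes next. The ring starts with C8-C2 measuring 1.56 Å at the reactant end of the path, and the saddle point has C8-C2 measuring 2.12 Å at the transition state. The forecast of 2.12 Å for C8-C2 was exactly right, which counts as a hit.

Charges and bond orders need a definition here: charges are IAO charges and bond orders are Wiberg bond orders in the IAO basis, at B3LYP-D3(BJ)/def2-SVP. The two ends of the breaking bond start with a charge of 0.37 e on C8 at the reactant end of the path and a charge of -0.14 e on C2. Next come a charge of 0.39 e on C8 at the transition state and a charge of -0.19 e on C2.

The bond orders give the state of the bonding at the saddle point. The saddle point has C8-C2 with a bond order of 0.40, and C8-C2 stands at 59% of its change in bond order. Around it stand C8-C6 with a bond order of 1.37, C9-C2 with a bond order of 1.31 and C6-C9 with a bond order of 1.32.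

That leaves the place of the saddle point along the path. The blind forecast that the transition state would be central holds: the transition state is central.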